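On seeing the structures, the forecaster thought of a carbon-nitrogen-carbon unit with charge at both carbon ends adding across a triple bond. The drawn reaction is `C/[N+:7]([CH2-:8])=[CH:9]/C.FC(F)(F)[C:1]#[CH:4]>>C[N:7]1[CH2:8][CH:4]=[C:1](C(F)(F)F)[C@@H:9]1C`. In it C9-C1 forms and C8-C4 forms, and a five-membered ring with one nitrogen stands in the product. Partner A is `[CH2-:8]/[N+:7](C)=[CH:9]\C`, which bears N7, C8 and C9, and partner B is `[CH:4]#[C:1]C(F)(F)F`, which bears C1 and C4.

Which end would go ahead? The forecaster reasoned that the trifluoromethyl group should pull electron density out of the alkyne. It reasoned that the main interaction would therefore run from a filled orbital of the nitrogen-bearing partner into an empty orbital of the alkyne. The forecaster judged the terminal alkyne carbon to be the receptive one, since charge arriving on its neighbour should be steadied by the trifluoromethyl group next to it. The forecaster pictured the unsubstituted methylene carbon as the more accessible end of the other partner. The contact between these two carbons was therefore expected to be clearly the shorter one at the saddle point, and the contact between the two substituted carbons was expected to stay longer.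

How high would the barrier be? The forecaster argued that this kind of dipole should be very reactive and that the gap between the interacting orbitals should be small. A low barrier above the complex was what it guessed from that. The forecaster inferred that a low barrier paired with an energy-releasing ring closure should place the saddle point early, with both new bonds still long.

Now to the optimised saddle point, whose reacting atoms form a ring of five atoms. What does the orbital question look like? On the frontier orbitals, the gap from the HOMO of partner B to the LUMO of partner A at B3LYP-D3(BJ)/def2-SVP, 9.1 eV, is larger than the gap from the HOMO of partner A to the LUMO of partner B at B3LYP-D3(BJ)/def2-SVP, 3.8 eV. A word on definitions is needed at this point: charges are IAO charges and bond orders are Wiberg bond orders in the IAO basis, at B3LYP-D3(BJ)/def2-SVP. At the saddle point partner A has given up 0.17 e of charge at the transition state.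

How long is the contact between the two substituted carbons? The optimised structure has C9-C1 at 2.62 Å at the transition state. For this distance, the forecast of 2.50 Å for C9-C1 is 0.12 Å shorter than the calculated value and counts as a hit.

How long is the contact at the methylene end? Here the geometry shows C8-C4 at 2.66 Å. The forecast of 2.15 Å for C8-C4 is 0.51 Å shorter than the calculated value. Set side by side, C9-C1 at the transition state, 2.62 Å, is shorter than C8-C4, 2.66 Å.

What moves along the reaction coordinate? The saddle point carries a single imaginary frequency of 145i cm-1. Within that mode C8-C4 makes up 55% of the stretching of the two forming bonds in the imaginary mode.

How far have the bonds come? By the bond orders C9-C1 has made 9% of its change in bond order at the transition state, and C8-C4 has made 10% of its change in bond order. The triple bond of partner B shows a bond order of 2.68 for C1-C4. On the place of the saddle point along the path, the blind forecast that the transition state would be early holds: the saddle point is early.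

How much energy is set free by the ring closure? The convention comes beforehand: barriers are counted from the complex of the two partners; unless something else is named they are given in electronic energy, in the gas phase, at ωB97M-V/def2-TZVP//B3LYP-D3(BJ)/def2-SVP. From one end of the path to the other the calculation finds a -86.9 kcal/mol reaction energy in electronic energy between the minima at the two ends of the path at ωB97M-V/def2-TZVP//B3LYP-D3(BJ)/def2-SVP in the gas phase.

Does a surrounding medium change the climb? With the polar continuum, going from the gas phase to the SMD (solvation model based on density) continuum model of acetonitrile at B3LYP-D3(BJ)/def2-SVP, in electronic energy, moves the barrier, counted from the complex of the two partners, by 0.3 kcal/mol, which counts as about the same. With the nonpolar one, going from the gas phase to the SMD (solvation model based on density) continuum model of toluene at B3LYP-D3(BJ)/def2-SVP, in electronic energy, moves the barrier, counted from the complex of the two partners, by 0.1 kcal/mol, which counts as about the same.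

How high, finally, is the climb from the complex to the saddle point? Two other functionals may be heard beforehand. One of them yields a barrier in electronic energy above the complex of the two partners at PBE0-D3(BJ)/def2-TZVP//B3LYP-D3(BJ)/def2-SVP in the gas phase that comes to 0.0 kcal/mol. Another yields a barrier in electronic energy above the complex of the two partners at M06-2X/def2-TZVP//B3LYP-D3(BJ)/def2-SVP in the gas phase that comes to 1.3 kcal/mol. The reference functional of this account returns a barrier in electronic energy above the complex of the two partners at ωB97M-V/def2-TZVP//B3LYP-D3(BJ)/def2-SVP in the gas phase that comes to 0.9 kcal/mol. Against that number, the blind forecast of 9.0 kcal/mol for the barrier in electronic energy above the complex of the two partners at ωB97M-V/def2-TZVP//B3LYP-D3(BJ)/def2-SVP in the gas phase lies 8.1 kcal/mol over the calculated value.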